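Start from the drawing: `C[C:6]([CH:7]=[CH2:3])=[CH2:5].O=C[C:9]#[C:4]c1ccccc1>>C[C:6]1=[CH:7][CH2:3][C:4](c2ccccc2)=[C:9](C=O)[CH2:5]1`. On the alkyne, C9 carries the aldehyde group and C4 carries the phenyl ring. On the other partner, the methylene end C5 sits next to C6, which carries the methyl group. The other methylene end, C3, sits next to C7, which carries only a hydrogen. The new bonds are C3-C4 and C5-C9, so the product has a ring of six atoms: C3, C4, C9, C5, C6 and C7. As drawn, C3-C7 and C6-C5 each drop to a single bond, and C7-C6 rises to a double bond. C4-C9 is triple on the left and double on the right.

The step drawn here, read from left to right, is a Diels-Alder reaction with an alkyne as the dienophile.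

Turning an acyl group about its bond to the alkyne carbon can give more than one saddle point, and only one of them is given here, so its barrier is not shown to be the lowest; a check of eight reactions of amide, aldehyde, trifluoromethyl ketone and diester alkynes (b3lyp-d3bj with def2-svp, up to five starts each) found two to four, the two lowest about the same in height on six, close on two.

Now for what the structures alone suggested. The forecaster reasoned that the aldehyde group should pull electron density out of the alkyne. It reasoned that the methyl group should push density into the diene, mainly at C3, which is probably the wrong end, since a methyl group on C6 mainly enriches C5. The forecaster argued from this that polarity would favour C3 attacking C9, the aldehyde-bearing carbon, mistaking C9 for the electrophilic end of the alkyne, which is the beta carbon C4. In this orientation that supposed preference would go unused, so one would expect a barrier above that of the best-matched orientation. For the overall energy, the forecaster expected a strongly downhill step. It reasoned that two pi bonds would be traded for two new sigma bonds. It also expected the new double bond to stay conjugated with both the aldehyde and the phenyl ring.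

How high is the climb? Here the level is ωB97M-V/def2-TZVP//B3LYP-D3(BJ)/def2-SVP in the gas phase, energies are told in electronic energy and a barrier is measured from the separated molecules, save where something else is named. The calculation arrives at a barrier that comes to 21.4 kcal/mol above the separated molecules, in electronic energy at ωB97M-V/def2-TZVP//B3LYP-D3(BJ)/def2-SVP in the gas phase. The blind forecast of 20.0 kcal/mol for the barrier in electronic energy above the separated molecules at ωB97M-V/def2-TZVP//B3LYP-D3(BJ)/def2-SVP in the gas phase proved 1.4 kcal/mol too low, which counts as a hit.

Next, the same saddle point in other kinds of energy. With the zero-point term included, the step shows a barrier that comes to 22.0 kcal/mol above the separated molecules, in electronic energy with zero-point energy at ωB97M-V/def2-TZVP//B3LYP-D3(BJ)/def2-SVP in the gas phase. Enthalpy comes next, with a barrier that comes to 21.8 kcal/mol above the separated molecules, in enthalpy at ωB97M-V/def2-TZVP//B3LYP-D3(BJ)/def2-SVP in the gas phase.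

The free energy of activation is the difference in Gibbs free energy between the saddle point and its starting point, the quantity that enters the rate constant in transition-state theory.

The harmonic treatment gives a barrier that comes to 33.4 kcal/mol above the separated molecules, in free energy (harmonic, 1 atm) at ωB97M-V/def2-TZVP//B3LYP-D3(BJ)/def2-SVP in the gas phase. Handling the low modes separately gives a barrier that comes to 35.1 kcal/mol above the separated molecules, in free energy (low modes after Grimme, 1 atm) at ωB97M-V/def2-TZVP//B3LYP-D3(BJ)/def2-SVP in the gas phase.

Last comes the standard state. The harmonic route now ends at a barrier that comes to 31.5 kcal/mol above the separated molecules, in free energy (harmonic, 1 M) at ωB97M-V/def2-TZVP//B3LYP-D3(BJ)/def2-SVP in the gas phase. The low-mode route ends at a barrier that comes to 33.2 kcal/mol above the separated molecules, in free energy (low modes after Grimme, 1 M) at ωB97M-V/def2-TZVP//B3LYP-D3(BJ)/def2-SVP in the gas phase.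

Now where the step leads. The step shows a reaction energy that comes to -63.9 kcal/mol between the minima at the two ends of the path, in electronic energy at ωB97M-V/def2-TZVP//B3LYP-D3(BJ)/def2-SVP in the gas phase. It also shows a reaction energy that comes to -63.9 kcal/mol between the minima at the two ends of the path, in electronic energy at B3LYP-D3(BJ)/def2-SVP in the gas phase. The calculation also has a reaction energy that comes to -66.3 kcal/mol between the separate, relaxed molecules of the two sides, in electronic energy at ωB97M-V/def2-TZVP//B3LYP-D3(BJ)/def2-SVP in the gas phase. The blind forecast of -52.0 kcal/mol for the reaction energy in electronic energy between the separate, relaxed molecules of the two sides at ωB97M-V/def2-TZVP//B3LYP-D3(BJ)/def2-SVP in the gas phase proved 14.3 kcal/mol too high.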